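Bonds to make in `CC[C:3](C)=[N+:5]=[N-:8].C[Se][CH:2]=[CH2:6]>>CC[C@@:3]1(C)[N:5]=[N:8][C@H:2]([Se]C)[CH2:6]1`: C3-C6 and N8-C2; none breaks outright, but C3-N5 drops to a single bond and C6-C2 drops to a single bond. The step drawn here, read from left to right, is a 1,3-dipolar cycloaddition of a diazo compound to an alkene.

Note to self, the diazo partner: C3 is the diazo carbon, with one ethyl group, one methyl group and no hydrogen, and it is double-bonded to N5. N5 carries the formal plus charge. N8, the terminal nitrogen, carries the formal minus charge. The alkene partner is a two-carbon unit: C2 bears one hydrogen and a selenium atom, and that selenium bears a methyl group; C6 is the unsubstituted methylene end.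

Watch which end goes where. C3 pairs with the methylene end C6, and the terminal N8 pairs with the selenium-bearing C2. N5 gets no new partner and stays between C3 and N8. N5-N8 is drawn as a double bond on both sides of the arrow.

What is new in the product is a neutral ring of five atoms, running C3, N5, N8, C2, C6 and back to C3, with no formal charges left. C3 now bears the ethyl group, the methyl group, N5 and C6, with no hydrogen on it. C2 now bears the methylselenium group, its hydrogen, N8 and C6. Both carbons are drawn as stereocentres with a defined configuration.

Electronic energies in the gas phase, barriers from the separated molecules; both levels on geometries from B3LYP-D3(BJ)/def2-SVP. This step's barrier reads 8.2 kcal/mol at B3LYP-D3(BJ)/def2-SVP and 11.5 kcal/mol at ωB97M-V/def2-TZVP, a move by +3.3 kcal/mol. Over 639 steps of the class, computed alike, that change has a median of +4.0 kcal/mol; its middle eight tenths run from +3.2 kcal/mol to +5.8 kcal/mol: this step lies inside that span. The barrier at B3LYP-D3(BJ)/def2-SVP with the class's median added came within 1.8 kcal/mol of the barrier at ωB97M-V/def2-TZVP in eight of ten or more of these steps: allow for as much on a next step of the class. This step's own sum, 12.2 kcal/mol, misses its barrier at ωB97M-V/def2-TZVP by 0.7 kcal/mol: within the allowance; taken as it is, the barrier at B3LYP-D3(BJ)/def2-SVP misses that at ωB97M-V/def2-TZVP by 3.3 kcal/mol; this step is one of the 639 steps counted.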